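`[CH:6]#[N+:2][O-:1].C/[N:9]=[CH:5]/CC(F)F`

The two reactions differ in one group, the one on C6: a hydrogen in the hydrogen member, a bromine in the bromo member. Everything else in the two structures is alike.

The hydrogen member runs as `[CH:6]#[N+:2][O-:1].C/[N:9]=[CH:5]/CC(F)F>>C[N:9]1[CH:6]=[N:2][O:1][C@H:5]1CC(F)F`, and the bromo member runs as `Br[C:6]#[N+:2][O-:1].C/[N:9]=[CH:5]/CC(F)F>>C[N:9]1[C:6](Br)=[N:2][O:1][C@H:5]1CC(F)F`. In `[CH:6]#[N+:2][O-:1]`, C6 carries a triple bond to N2, and N2 carries O1, with a positive formal charge on N2 and a negative one on O1. The partner `C/[N:9]=[CH:5]/CC(F)F`, common to both reactions, has a double bond between N9 and C5, a methyl group on N9 and a fluorinated chain on C5.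

Which bonds change, and where does the group stand relative to them? Two bonds form: C6-N9 and O1-C5. C6-N2 drops to a double bond, and N9-C5 drops to a single bond. The product as drawn holds a ring of five atoms. C6 gains a bond in this step, and the changed group stands directly on that atom.

What does the change do to the barrier? All energies here share one convention: the level is ωB97M-V/def2-TZVP//B3LYP-D3(BJ)/def2-SVP in the gas phase, the energies are given in electronic energy and a barrier is counted from the separated molecules, unless something else is named. In the calculation, from the hydrogen member to the bromo member the barrier in electronic energy above the separated molecules at ωB97M-V/def2-TZVP//B3LYP-D3(BJ)/def2-SVP in the gas phase goes down by 4.0 kcal/mol, from 11.8 kcal/mol to 7.8 kcal/mol.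

What do the two transition states look like? The group stands on C6. The bond to ask about next is C6-N9, and for this bond C6-N9 at the transition state of the bromo member, 2.05 Å, is longer than that bond at the transition state of the hydrogen member, 1.99 Å.

And the bond at the other end of the reacting atoms? The two optimised structures show 1.99 Å for C6-N9 and 2.62 Å for O1-C5 at the transition state of the hydrogen member and 2.05 Å for C6-N9 and 2.60 Å for O1-C5 at the transition state of the bromo member.

How far have the bonds come? For this question, bond orders are Wiberg bond orders in the IAO basis, at B3LYP-D3(BJ)/def2-SVP. Setting the two members side by side, the two members are about the same in the O1-C5 distance, the mean share of their change in bond order that the two forming bonds have made and the synchronicity, all at the transition state.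

Which of the two new bonds has come further within a single structure? For one of the two members the calculation settles this: C6-N9 is further along than O1-C5 at the transition state of the hydrogen member.

Where on the path do these saddle points stand? Here the transition state is early in both members.

Where does the step end? Both products hold the same ring, with the double bond between C6 and N2, and the bromo product keeps its bromine on C6. Between the two sides of each reaction, the reaction energy in electronic energy between the separate, relaxed molecules of the two sides at ωB97M-V/def2-TZVP//B3LYP-D3(BJ)/def2-SVP in the gas phase for the bromo member, -52.7 kcal/mol, is lower than that for the hydrogen member, -45.5 kcal/mol.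

The same step also has a second pair of barriers: the barrier in electronic energy above the separated molecules at B3LYP-D3(BJ)/def2-SVP in the gas phase for the hydrogen member, 6.9 kcal/mol, is higher than that for the bromo member, 2.6 kcal/mol.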